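I start at the reactant end of the path, with every bond as drawn. The reaction is `[H]/N=[C:7](/[NH2:4])[NH:2][C:8]#N>>N=[C:7]=[NH:2].N#[C:8][NH2:4]`. I take the left side on its own. C7 carries three nitrogens: the imine nitrogen, N4 as an amino group, and N2. N2 links C7 to C8, and C8 is the carbon of a cyano group. Now the right side. Two molecules stand there. In one, C7 has a double bond on each side, to the imine nitrogen and to N2. In the other, C8 still has its cyano nitrogen, and N4 is bonded to it as the amino group. So N4 has moved from C7 to C8. N4 has two hydrogens on both sides of the arrow, and N2 has one on both sides.

Now the bookkeeping, and I commit to it. N4-C8 forms. N2-C8 breaks. C7-N4 breaks. N2-C7 rises to a double bond. That makes one bond formed, two broken, and one bond changing order. C8 swaps N2 for N4. C7 gives up N4 and stays bonded to N2. The reacting atoms are C7, N4, C8 and N2, and at the transition state they form a ring of four atoms.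

Four things are open. How high is the barrier? Where does the transition state lie? Do the bonds change together or one after the other? Is there a minimum on the way? I write these down and move on.

I fix my terms here. Unless something else is named, an energy here is an electronic energy at B3LYP-D3(BJ)/def2-SVP in the gas phase, and a barrier is counted from the minimum at the reactant end of the path. The bond orders are of Wiberg's kind, in the IAO basis.

I walk the path now. My eyes go to the three bonds of the ring that form or break: N4-C8, N2-C8 and C7-N4. I stop at a point on the climb and look at all three. 51% into the stretch of the path in which the bonds change, the electronic energy at B3LYP-D3(BJ)/def2-SVP in the gas phase stands at 54.4 kcal/mol above the minimum at the reactant end of the path; N4-C8 is 1.65 Å long (bond order 0.55), N2-C8 is 1.54 Å long (0.85), C7-N4 is 1.48 Å long (0.89).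

Next I look for the top of the pass. Where is it? The transition state lies at 66% of the stretch of the path in which the bonds change, and judged by how far the bond changes have come, the transition state is central. Its height comes next. The calculation gives a barrier of 64.9 kcal/mol in electronic energy above the minimum at the reactant end of the path at B3LYP-D3(BJ)/def2-SVP in the gas phase. Beside it stands a barrier of 64.6 kcal/mol in electronic energy above the minimum at the reactant end of the path at ωB97M-V/def2-TZVP//B3LYP-D3(BJ)/def2-SVP in the gas phase.

Now the sequence. C7-N4 is the bond I watch here, set against the two bonds at C8. Along the path C7-N4 lags behind N4-C8, and along the path N2-C8 changes before C7-N4. Is there a minimum on the way? The path runs in two stages through a single transition state, with no minimum between them.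

One more stop. I check N4-C8 for the new bond, and N2-C8 and C7-N4 for the two that break. 100% into the stretch of the path in which the bonds change, the electronic energy at B3LYP-D3(BJ)/def2-SVP in the gas phase stands at 44.3 kcal/mol above the minimum at the reactant end of the path; N4-C8 is 1.34 Å long (bond order 1.17), N2-C8 is 2.71 Å long (0.01), C7-N4 is 2.18 Å long (0.13). The point at 100% of that stretch is not the path's end: its energy stands 30.8 kcal/mol above the minimum at the product end of the path. The step has a reaction energy of 13.5 kcal/mol in electronic energy between the minima at the two ends of the path at B3LYP-D3(BJ)/def2-SVP in the gas phase.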